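`O=c1o[cH:4][c:7](C(F)(F)F)[cH:2][cH:3]1.O=[N+]([O-])c1ccc([C:5]#[CH:9])cc1>>O=C1O[C@H:4]2[C:7](C(F)(F)F)=[CH:2][C@@H:3]1[CH:9]=[C:5]2c1ccc([N+](=O)[O-])cc1`

`O=c1o[cH:4][c:7](C(F)(F)F)[cH:2][cH:3]1.c1coc([C:5]#[CH:9])c1>>O=C1O[C@H:4]2[C:7](C(F)(F)F)=[CH:2][C@@H:3]1[CH:9]=[C:5]2c1ccco1`

Read from left to right, both reactions drawn here are of one class: each is a Diels-Alder reaction of a 2-pyrone with an alkyne.

The 4-nitrophenyl member and the 2-furyl member share one diene, a pyrone that carries a trifluoromethyl group. The pyrone is a six-membered ring of five carbon atoms and one oxygen atom, with a carbonyl group bonded to the ring oxygen. The ends of its diene are C3, which is bonded to the carbonyl carbon, and C4, which is bonded to the ring oxygen and carries a hydrogen. Between them lie C2 and C7; the trifluoromethyl group stands on C7, next to C4. The second molecule of each member is a terminal alkyne, with a hydrogen on C9 and the varied group on C5. In both members C3-C9 and C4-C5 form, and no bond breaks as drawn. C3-C2 and C7-C4 each drop to a single bond, C2-C7 rises to a double bond, and C9-C5 goes from a triple to a double bond. The group that differs stands on C5, an atom that gains a bond to C4. In the 4-nitrophenyl member it is a benzene ring with a nitro group opposite the point of attachment; in the 2-furyl member it is a furan ring joined through the carbon next to its oxygen. Each product is a bridged bicyclic lactone with C3 and C4 as bridgeheads, joined by three bridges: the carbonyl carbon with the lactone oxygen, the C2-C7 double bond, and the C9-C5 double bond.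

Gaps of 1.0 kcal/mol or less are left uncalled; one set of geometries, from the gas phase, serves both media; a barrier means, for both members, the height above the separated molecules; the numbers compared are electronic energies at B3LYP-D3(BJ)/def2-SVP. The barriers in the gas phase are 17.2 kcal/mol for the 4-nitrophenyl member and 15.9 kcal/mol for the 2-furyl member; the gap is 1.3 kcal/mol, and the lower barrier is the 2-furyl member's. In a conductor-like polarizable continuum model of acetonitrile one finds a barrier of 18.2 kcal/mol for the 4-nitrophenyl member and of 17.5 kcal/mol for the 2-furyl member; with 0.7 kcal/mol between the two, the barriers are too close to call. Set against the gas phase, the conductor-like model of acetonitrile moves the 4-nitrophenyl member's barrier by +1.0 kcal/mol and the 2-furyl member's by +1.6 kcal/mol: the gap (the 2-furyl member's barrier less the 4-nitrophenyl member's) goes from -1.3 kcal/mol to -0.7 kcal/mol and so moves by 0.6 kcal/mol. For the 533 pairs counted in this class, which 315 reactions make up, a barrier's move has a median size of 1.2 kcal/mol, a gap's move one of 0.5 kcal/mol, and eight of ten gaps move by no more than 0.9 kcal/mol; of the 344 pairs whose gap is called in the gas phase, the order in the conductor-like model of acetonitrile is the same in 308, the reverse in none and too close to call in 36; the count takes in this pair too. As for a further pair of this class, what the gap is in the gas phase serves as the estimate in the conductor-like model of acetonitrile, and eight of ten stay within 0.9 kcal/mol of that; a barrier by itself moves by 1.2 kcal/mol in the median, at least twice as far as a gap (0.5 kcal/mol); the 0.9 kcal/mol comes from the spread of the gaps' moves and says nothing of the error of the continuum model. For this pair the gap's move is 0.6 kcal/mol: within the 0.9 kcal/mol that covers eight cases of ten; the pair's order, called in the gas phase, comes too close to call in the conductor-like model of acetonitrile.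

How often such an estimate holds was counted on some computed cases of the class; for further cases it may hold less often.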